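Start with what the drawing can vouch for: `Brc1ccc[n:6]c1.C[C:4](=[O:5])[O:2][OH:3]>>Brc1ccc[n+:6]([O-:3])c1.C[C:4]([OH:5])=[O:2]`. N6 stands in the ring, and the ring carbons on either side of it each carry hydrogen. One of these two carbons is bonded to the carbon that bears the bromine. In the other molecule, O3 carries H3 and is bonded to O2, O2 is bonded to C4, and C4 bears O5 through a double bond and also a methyl group. Comparing the two sides, N6-O3 and H3-O5 form in this step, while O3-H3 and O3-O2 break. C4-O5 drops to a single bond, and O2-C4 rises to a double bond.

As drawn, from left to right, this step is an oxidation of a pyridine at nitrogen to its N-oxide by a peracid.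

What has to be known before a barrier for this step can be quoted? First, where the structures come from: the saddle point and the minima on both sides were optimised at B3LYP-D3(BJ)/def2-SVP in the gas phase, and every other level is a single point on those geometries. How high is the barrier, then, at each level? And by how much does each level differ from the level of the geometries?

What follows is electronic energy at B3LYP-D3(BJ)/def2-SVP in the gas phase, with each barrier counted from the separated molecules, wherever nothing else is named. The calculation gives a barrier of 14.4 kcal/mol above the separated molecules, in electronic energy at B3LYP-D3(BJ)/def2-SVP in the gas phase. Change the basis set alone, and the energies on those geometries yield a barrier of 14.6 kcal/mol above the separated molecules, in electronic energy at B3LYP-D3(BJ)/6-31G(d)//B3LYP-D3(BJ)/def2-SVP in the gas phase. What does a second functional give with the basis set of the geometries? It comes to a barrier of 17.8 kcal/mol above the separated molecules, in electronic energy at PBE0-D3(BJ)/def2-SVP//B3LYP-D3(BJ)/def2-SVP in the gas phase. That same functional with the next basis set returns a barrier of 19.5 kcal/mol above the separated molecules, in electronic energy at PBE0-D3(BJ)/def2-TZVP//B3LYP-D3(BJ)/def2-SVP in the gas phase. A third functional, on that basis set, gives a barrier of 24.3 kcal/mol above the separated molecules, in electronic energy at ωB97X-D/def2-TZVP//B3LYP-D3(BJ)/def2-SVP in the gas phase.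

What about the two ends of the step? Taken in the same order, the levels open with a -24.5 kcal/mol reaction energy between the separate, relaxed molecules of the two sides, in electronic energy at B3LYP-D3(BJ)/def2-SVP in the gas phase. The change of basis set brings a -21.2 kcal/mol reaction energy between the separate, relaxed molecules of the two sides, in electronic energy at B3LYP-D3(BJ)/6-31G(d)//B3LYP-D3(BJ)/def2-SVP in the gas phase. The second functional has a -26.3 kcal/mol reaction energy between the separate, relaxed molecules of the two sides, in electronic energy at PBE0-D3(BJ)/def2-SVP//B3LYP-D3(BJ)/def2-SVP in the gas phase. With the next basis set there is a -25.0 kcal/mol reaction energy between the separate, relaxed molecules of the two sides, in electronic energy at PBE0-D3(BJ)/def2-TZVP//B3LYP-D3(BJ)/def2-SVP in the gas phase. The third functional gives a -23.7 kcal/mol reaction energy between the separate, relaxed molecules of the two sides, in electronic energy at ωB97X-D/def2-TZVP//B3LYP-D3(BJ)/def2-SVP in the gas phase.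

Now the barriers again, each set against the level of the geometries. For the change of basis set, from B3LYP-D3(BJ)/def2-SVP to B3LYP-D3(BJ)/6-31G(d)//B3LYP-D3(BJ)/def2-SVP the barrier, counted from the separated molecules, moves by 0.2 kcal/mol: the two values count as about the same; both barriers are in electronic energy in the gas phase. For the second functional, from B3LYP-D3(BJ)/def2-SVP to PBE0-D3(BJ)/def2-SVP//B3LYP-D3(BJ)/def2-SVP the barrier, counted from the separated molecules, rises by 3.4 kcal/mol; both barriers are in electronic energy in the gas phase. With its next basis set, from B3LYP-D3(BJ)/def2-SVP to PBE0-D3(BJ)/def2-TZVP//B3LYP-D3(BJ)/def2-SVP the barrier, counted from the separated molecules, rises by 5.1 kcal/mol; both barriers are in electronic energy in the gas phase. For the third functional, from B3LYP-D3(BJ)/def2-SVP to ωB97X-D/def2-TZVP//B3LYP-D3(BJ)/def2-SVP the barrier, counted from the separated molecules, rises by 9.9 kcal/mol; both barriers are in electronic energy in the gas phase.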